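In `COC[CH2:8][Br:2]` the reacting carbon C8 is a methylene group that bears the bromine Br2 and is joined to a second methylene group, which in turn carries a methoxy group. The other reactant is the bare anion `[F-]`. As drawn in `[F-:5].COC[CH2:8][Br:2]>>COC[CH2:8][F:5].[Br-:2]`, F5-C8 forms and C8-Br2 breaks, leaving `COCCF` and `[Br-]`.

The forecaster reasoned that the step should behave like substitution at a plain primary alkyl bromide. It reasoned that the ether oxygen, one atom removed from C8, could assist the attack only slightly by induction. The forecaster argued that a continuum would stabilise the small, compact fluoride more strongly than the diffuse transition state, so that the barrier should stand above its gas-phase value. For the reaction energy, the forecaster expected the strength of the new carbon-fluorine bond to favour the products, and it expected the better solvation of fluoride than of bromide to offset part of that gain.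

A convention comes before any energy: unless something else is named, an energy here is an electronic energy at ωB97M-V/def2-TZVP on geometries from B3LYP-D3(BJ)/ma-def2-SVP (with p functions on hydrogen) in a conductor-like polarizable continuum model of acetonitrile, and a barrier is counted from the separated molecules; the geometries were optimised in that medium too. For the saddle point the calculation gives a barrier of 7.9 kcal/mol in electronic energy above the separated molecules at ωB97M-V/def2-TZVP//B3LYP-D3(BJ)/ma-def2-SVP (with p functions on hydrogen) in a conductor-like polarizable continuum model of acetonitrile. The blind forecast of 21.0 kcal/mol for the barrier in electronic energy above the separated molecules at ωB97M-V/def2-TZVP//B3LYP-D3(BJ)/ma-def2-SVP (with p functions on hydrogen) in a conductor-like polarizable continuum model of acetonitrile was 13.1 kcal/mol too high. Between the two sides lies a reaction energy of -30.5 kcal/mol in electronic energy between the separate, relaxed molecules of the two sides at ωB97M-V/def2-TZVP//B3LYP-D3(BJ)/ma-def2-SVP (with p functions on hydrogen) in a conductor-like polarizable continuum model of acetonitrile. On that quantity, the blind forecast of -22.0 kcal/mol for the reaction energy in electronic energy between the separate, relaxed molecules of the two sides at ωB97M-V/def2-TZVP//B3LYP-D3(BJ)/ma-def2-SVP (with p functions on hydrogen) in a conductor-like polarizable continuum model of acetonitrile was 8.5 kcal/mol too high.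

The same saddle point carries other values at other levels: keeping the structures of the saddle point and of the minima on both sides as B3LYP-D3(BJ)/ma-def2-SVP (with p functions on hydrogen) gave them, the barrier in electronic energy above the separated molecules in a conductor-like polarizable continuum model of acetonitrile is 12.0 kcal/mol at B3LYP-D3(BJ)/ma-def2-SVP (with p functions on hydrogen), 8.2 kcal/mol at PBE0-D3(BJ)/def2-TZVP, 10.5 kcal/mol at ωB97X-D/def2-TZVP and 7.9 kcal/mol at ωB97M-V/def2-TZVP. The medium is the remaining variable. At the geometry's own level, going from the gas phase to a conductor-like polarizable continuum model of dichloromethane at B3LYP-D3(BJ)/ma-def2-SVP (with p functions on hydrogen), both on the geometries optimised in a conductor-like polarizable continuum model of acetonitrile, in electronic energy, raises the barrier, counted from the separated molecules, by 30.4 kcal/mol. For the medium of the geometries, going from the gas phase to a conductor-like polarizable continuum model of acetonitrile at B3LYP-D3(BJ)/ma-def2-SVP (with p functions on hydrogen), both on the geometries optimised in a conductor-like polarizable continuum model of acetonitrile, in electronic energy, raises the barrier, counted from the separated molecules, by 33.2 kcal/mol. Finally, going from the gas phase to a conductor-like polarizable continuum model of water at B3LYP-D3(BJ)/ma-def2-SVP (with p functions on hydrogen), both on the geometries optimised in a conductor-like polarizable continuum model of acetonitrile, in electronic energy, raises the barrier, counted from the separated molecules, by 33.7 kcal/mol.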